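Next to the metal sit the groups that answer your question about which one travels in this step. Here is the step:

`[Pd+:4](<-[OH:6][B-:2](O)([c:3]1cccs1)O)(<-[P:5](C)(C)C)[c:1]1c([nH]nc1CNc1nccc(c1)-c1c(C)cc(C#N)cc1)-c1ccccc1>>[Pd:4](<-[P:5](C)(C)C)([c:3]1cccs1)([c:1]1c([nH]nc1CNc1nccc(c1)-c1ccc(C#N)cc1C)-c1ccccc1)<-[OH:6][B:2](O)O`

Pd4 carries a pyrazole ring through C1. That ring bears a phenyl group and a side chain, which runs through a methylene and an amine nitrogen to a pyridine ring, and the pyridine in turn holds a benzene ring with a methyl and a cyano group. Pd4 also holds P5 and O6, each drawn as a donor giving both electrons to the metal. P5 belongs to trimethylphosphine. O6 is a hydroxy oxygen attached to B2, and B2 holds two further hydroxy groups and a thiophene ring through C3. The drawing puts a positive charge on Pd4 and a negative charge on B2. The thiophene ring is the traveller.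

What happens here is an aryl transfer from boron to palladium (a transmetalation). All the figures below belong to one calculated path.

OrbMol v2 (a neural network potential) yielded both geometries and energies. Now for what the drawing leaves open. Where does C3 stand before it departs? At the start C3 is bound to B2 and already reaches the fourth site on Pd4. Which bonds change across the step? The bond Pd4-C3 is completed, and C3-B2 is lost. In the end structure, both charges are gone, and O6 still sits on Pd4 and on B2, which now carries three oxygens.

How do the groups lie around the metal? Around Pd4, C3 faces P5 and O6 faces C1 at the top. How far has the transfer gone at the top? Pd4-C3 runs from 2.37 Å at the outset to 2.15 Å at the top and to 2.04 Å at the finish. C3-B2 passes from 1.65 Å at the outset to 2.04 Å at the top. What happens to the link through oxygen? At the outset Pd4-O6 is 2.13 Å, at the top 2.16 Å. B2-O6 comes to 1.47 Å at the top, against 1.56 Å at the outset and 1.40 Å at the finish. And what of the shape at boron and the opening at the metal? The sum of the three oxygen-boron-oxygen angles at B2 moves from 329° through 343° at the top to 360°. At the top the angle C3-Pd4-O6 comes to 80°; it is 66° at the outset and 93° at the finish. The phosphine has its own story to tell. Pd4-P5 comes to 2.29 Å at the top, against 2.23 Å at the outset and 2.34 Å at the finish.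

Those are the shapes, and the energies come from the same source.

The potential aims to copy ωB97M-V with def2-TZVPD. What does the crossing cost?

Gas-phase electronic energy is meant, counted from the starting minimum. The path from the drawn start to the drawn end passes through a saddle point 10.8 kcal/mol above the start.

The barrier rests on one initial conformer. And where does the walk stop? The end lies at -0.3 kcal/mol against the start, which counts as level.

This is one step of the cycle, from a complex taken as already formed.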